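A: Start with the ring as drawn in `[CH2:3]=[CH:6][CH2:10][O:1][c:7]1ccc[c:4](OC(F)(F)F)[cH:5]1`. C7 carries the ether oxygen O1, and O1 is joined to the methylene carbon C10. The allyl chain runs on through C6 to the terminal carbon C3. C4 carries the trifluoromethoxy group, and C5, a ring carbon bearing hydrogen, stands between C7 and C4.

B: And on the other side, in `C=CC[C@@H]1C(=O)C=CC=C1OC(F)(F)F`?

A: There C5 holds the allyl chain through C3 and keeps its hydrogen, while O1 is a carbonyl oxygen on C7. C5-C3 forms and O1-C10 breaks. C7-O1 rises to a double bond, and so does C10-C6. C6-C3 drops to a single bond, and the ring bonds C5-C7 and C4-C5 each drop to a single bond as well.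

A: The step drawn here, read from left to right, is a Claisen-type [3,3]-sigmatropic rearrangement of an allyl vinyl or allyl aryl ether, sulfide or amine.

B: Which structures do the energies rest on?

A: The saddle point and the minima on both sides were optimised at B3LYP-D3(BJ)/def2-SVP. At the saddle point six of the seven labelled atoms form a ring, a boat, and C4-C5 lies outside it. Every other level is a single point on those geometries.

B: Then three questions stay open. How high is the barrier at the geometry's own level? What does each other level give for this saddle point? And how far does each of those numbers stand from the first?

A: Energies are given in electronic energy at B3LYP-D3(BJ)/def2-SVP in the gas phase, unless something else is named, and a barrier is counted from the reactant at its lowest located minimum. For this step the calculation gives a 36.5 kcal/mol barrier in electronic energy above the reactant at its lowest located minimum at B3LYP-D3(BJ)/def2-SVP in the gas phase.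

B: And the other levels, taken one at a time?

A: The same saddle point carries a 35.3 kcal/mol barrier in electronic energy above the reactant at its lowest located minimum at B3LYP-D3(BJ)/def2-TZVP//B3LYP-D3(BJ)/def2-SVP in the gas phase. Next comes a 39.4 kcal/mol barrier in electronic energy above the reactant at its lowest located minimum at PBE0-D3(BJ)/def2-TZVP//B3LYP-D3(BJ)/def2-SVP in the gas phase. The third single point returns a 44.1 kcal/mol barrier in electronic energy above the reactant at its lowest located minimum at M06-2X/6-311+G(d,p)//B3LYP-D3(BJ)/def2-SVP in the gas phase. The last level in the set yields a 45.2 kcal/mol barrier in electronic energy above the reactant at its lowest located minimum at ωB97X-D/def2-SVP//B3LYP-D3(BJ)/def2-SVP in the gas phase.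

B: What lies between the two sides of the step?

A: At the geometry's own level the calculation has a reaction energy of 8.3 kcal/mol in electronic energy between the separate, relaxed molecules of the two sides at B3LYP-D3(BJ)/def2-SVP in the gas phase. The single points add a reaction energy of 8.6 kcal/mol in electronic energy between the separate, relaxed molecules of the two sides at B3LYP-D3(BJ)/def2-TZVP//B3LYP-D3(BJ)/def2-SVP in the gas phase and a reaction energy of 8.5 kcal/mol in electronic energy between the separate, relaxed molecules of the two sides at PBE0-D3(BJ)/def2-TZVP//B3LYP-D3(BJ)/def2-SVP in the gas phase. Beside these stand a reaction energy of 8.7 kcal/mol in electronic energy between the separate, relaxed molecules of the two sides at M06-2X/6-311+G(d,p)//B3LYP-D3(BJ)/def2-SVP in the gas phase and a reaction energy of 7.4 kcal/mol in electronic energy between the separate, relaxed molecules of the two sides at ωB97X-D/def2-SVP//B3LYP-D3(BJ)/def2-SVP in the gas phase.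

B: Back to the barrier. Set each level against the geometry's own, in the same order.

A: Taking the first, in electronic energy in the gas phase, the change from B3LYP-D3(BJ)/def2-SVP to B3LYP-D3(BJ)/def2-TZVP//B3LYP-D3(BJ)/def2-SVP lowers the barrier, counted from the reactant at its lowest located minimum, by 1.2 kcal/mol.

B: The second?

A: Here, in electronic energy in the gas phase, the change from B3LYP-D3(BJ)/def2-SVP to PBE0-D3(BJ)/def2-TZVP//B3LYP-D3(BJ)/def2-SVP raises the barrier, counted from the reactant at its lowest located minimum, by 2.9 kcal/mol.

B: And the third?

A: For that one, in electronic energy in the gas phase, the change from B3LYP-D3(BJ)/def2-SVP to M06-2X/6-311+G(d,p)//B3LYP-D3(BJ)/def2-SVP raises the barrier, counted from the reactant at its lowest located minimum, by 7.6 kcal/mol.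

B: That leaves one level.

A: Finally, in electronic energy in the gas phase, the change from B3LYP-D3(BJ)/def2-SVP to ωB97X-D/def2-SVP//B3LYP-D3(BJ)/def2-SVP raises the barrier, counted from the reactant at its lowest located minimum, by 8.7 kcal/mol.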